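The opening thought on seeing the structures goes to the ring nitrogen and the peroxide: `CCCc1ccc[n:8]c1.C[C:9](=[O:1])[O:7][OH:6]>>CCCc1ccc[n+:8]([O-:6])c1.C[C:9]([OH:1])=[O:7]`. As drawn, from left to right, this step is an oxidation of a pyridine at nitrogen to its N-oxide by a peracid. Partner A is `CCCc1ccc[n:8]c1`, which bears N8, and partner B is `C[C:9](=[O:1])[O:7][OH:6]`, which bears O1, H6, O6, O7 and C9. The ring of partner A has six atoms, and one ring carbon lies between N8 and the carbon that bears the propyl group. Partner B carries a methyl group on C9, and its chain runs from C9 through O7 and O6 to H6. Two bonds form, N8-O6 and H6-O1, and two break, O6-H6 and O6-O7. O7-C9 rises to a double bond and C9-O1 drops to a single bond.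

The forecaster reasoned that the lone pair on N8 would attack O6 and break the weak O6-O7 bond. The forecaster expected H6 to migrate to O1 in the same event. The forecaster judged pyridine a respectable but not strong nucleophile, and it expected that nucleophilicity to set the height of the barrier. The transition state was expected to be early. The forecaster pictured the new N8-O6 bond as still long at the saddle point. H6 should stay essentially on O6 with only an incipient contact to O1. The forecaster reasoned that the completed proton transfer and the shortened nitrogen-oxygen bond would develop beyond the saddle point.

Lengths come next, beginning with the new bond to oxygen. The path ends with N8-O6 measuring 1.29 Å at the product end of the path. The optimised saddle point has N8-O6 measuring 1.82 Å at the transition state. The forecast of 1.95 Å for N8-O6 proved 0.13 Å too long, which counts as a hit. The new partner of the proton is O1. The closing structure has H6-O1 measuring 1.02 Å at the product end of the path, and the saddle point has H6-O1 measuring 1.60 Å at the transition state. The forecast of 1.55 Å for H6-O1 proved 0.05 Å too short, which counts as a hit. For H6 on O6, the path opens with O6-H6 measuring 1.01 Å at the reactant end of the path, and the saddle point shows O6-H6 measuring 1.01 Å at the transition state. O6-H6 at the transition state, 1.01 Å, is shorter than H6-O1, 1.60 Å. In the peroxide link, the path opens with O6-O7 measuring 1.43 Å at the reactant end of the path, and the saddle point shows O6-O7 measuring 1.88 Å at the transition state.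

Energy is the next question. The level is ωB97M-V/def2-TZVP//B3LYP-D3(BJ)/def2-SVP in the gas phase, the energies are given in electronic energy and a barrier is counted from the complex of the two partners, unless something else is named. Which pair of frontier orbitals lies closer in energy? The gap from the HOMO of partner B to the LUMO of partner A at B3LYP-D3(BJ)/def2-SVP, 7.0 eV, is larger than the gap from the HOMO of partner A to the LUMO of partner B at B3LYP-D3(BJ)/def2-SVP, 6.4 eV. Partner A contributes the HOMO of partner A at -6.8 eV at B3LYP-D3(BJ)/def2-SVP, and partner B contributes the LUMO of partner B at -0.4 eV at B3LYP-D3(BJ)/def2-SVP. Reaching the saddle-point shapes has a price for each partner. The electronic distortion energy of partner B at B3LYP-D3(BJ)/def2-SVP in the gas phase, 31.8 kcal/mol, is larger than that of partner A, 1.3 kcal/mol. Set against that distortion stands an electronic interaction energy of -21.7 kcal/mol between the two distorted partners at the transition state at B3LYP-D3(BJ)/def2-SVP in the gas phase. The climb has two counts. One comes to a barrier of 11.5 kcal/mol above the separated molecules, in electronic energy at B3LYP-D3(BJ)/def2-SVP in the gas phase. The other comes to a barrier of 31.1 kcal/mol above the complex of the two partners, in electronic energy at ωB97M-V/def2-TZVP//B3LYP-D3(BJ)/def2-SVP in the gas phase. The blind forecast of 16.0 kcal/mol for the barrier in electronic energy above the complex of the two partners at ωB97M-V/def2-TZVP//B3LYP-D3(BJ)/def2-SVP in the gas phase proved 15.1 kcal/mol too low. The step as a whole comes to a reaction energy that comes to -28.3 kcal/mol between the minima at the two ends of the path, in electronic energy at ωB97M-V/def2-TZVP//B3LYP-D3(BJ)/def2-SVP in the gas phase.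

Charges are IAO charges and bond orders are Wiberg bond orders in the IAO basis, at B3LYP-D3(BJ)/def2-SVP. How far has each bond come at the saddle point? The path runs in one stage. Charge moves between the partners: partner A has given up 0.43 e of charge at the transition state, and partner B has taken up 0.43 e of charge at the transition state. In the bonds that form, N8-O6 stands at 37% of its change in bond order at the transition state, and H6-O1 stands at 25% of its change in bond order. In the bonds that break, O6-H6 stands at 1% of its change in bond order, and O6-O7 stands at 53% of its change in bond order. The bond order of N8-O6 at the transition state, 0.49, is larger than that of H6-O1, 0.17. The bond order of O6-O7 at the transition state, 0.45, is smaller than that of O6-H6, 0.69. The four forming and breaking bonds have made 29% of their change in bond order on average at the transition state. The blind forecast that the transition state would be early holds: this is an early transition state.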